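Let me start with the drawing. The groups come first. In `C/[N:6]=[N+:2](\C)[N-:5]c1c(F)c(F)c(F)c(F)c1F`, N6 carries a methyl group. N2, the middle nitrogen, carries another methyl group and the formal plus charge. N5 carries the formal minus charge and a pentafluorophenyl ring. In `FC(F)(F)[C:3]#[CH:7]`, C3 carries the trifluoromethyl group and C7 carries a hydrogen. The product as drawn is `C[N:6]1[N:2](C)[N:5](c2c(F)c(F)c(F)c(F)c2F)[CH:7]=[C:3]1C(F)(F)F`. I read the changes off it. Two bonds form, N6-C3 and N5-C7. N6-N2 drops to a single bond. C3-C7 goes from triple to double as drawn. The step drawn here, read from left to right, is a 1,3-dipolar cycloaddition of an azimine to an alkyne. At the saddle point the reacting atoms form a ring of five atoms.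

The saddle point and the minima on both sides were optimised at B3LYP-D3(BJ)/def2-SVP. Every other level is a single point on those geometries. How high is the barrier at the geometry's own level? What does each other level give? And how far does each lie from the geometry's own level?

The level is B3LYP-D3(BJ)/def2-SVP in the gas phase and the energies are given in electronic energy, unless something else is named; a barrier is counted from the separated molecules. I begin with the geometry's own level, where the calculation arrives at a barrier in electronic energy above the separated molecules at B3LYP-D3(BJ)/def2-SVP in the gas phase that comes to 5.1 kcal/mol. The first single point brings a barrier in electronic energy above the separated molecules at B3LYP/6-31G(d)//B3LYP-D3(BJ)/def2-SVP in the gas phase that comes to 13.9 kcal/mol. The next one brings a barrier in electronic energy above the separated molecules at B3LYP-D3(BJ)/6-31G(d)//B3LYP-D3(BJ)/def2-SVP in the gas phase that comes to 4.7 kcal/mol. I keep that basis set, turn to another functional and get a barrier in electronic energy above the separated molecules at M06-2X/6-31G(d)//B3LYP-D3(BJ)/def2-SVP in the gas phase that comes to 6.1 kcal/mol. Another basis set on that functional yields a barrier in electronic energy above the separated molecules at M06-2X/6-311+G(d,p)//B3LYP-D3(BJ)/def2-SVP in the gas phase that comes to 9.1 kcal/mol. The last name on my list supplies a barrier in electronic energy above the separated molecules at ωB97M-V/def2-TZVP//B3LYP-D3(BJ)/def2-SVP in the gas phase that comes to 11.8 kcal/mol.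

Now the reaction energies, in the same order. I start from a reaction energy in electronic energy between the separate, relaxed molecules of the two sides at B3LYP-D3(BJ)/def2-SVP in the gas phase that comes to -60.0 kcal/mol. Then I have a reaction energy in electronic energy between the separate, relaxed molecules of the two sides at B3LYP/6-31G(d)//B3LYP-D3(BJ)/def2-SVP in the gas phase that comes to -50.8 kcal/mol. Next comes a reaction energy in electronic energy between the separate, relaxed molecules of the two sides at B3LYP-D3(BJ)/6-31G(d)//B3LYP-D3(BJ)/def2-SVP in the gas phase that comes to -58.6 kcal/mol. After it I write down a reaction energy in electronic energy between the separate, relaxed molecules of the two sides at M06-2X/6-31G(d)//B3LYP-D3(BJ)/def2-SVP in the gas phase that comes to -62.7 kcal/mol. Then stands a reaction energy in electronic energy between the separate, relaxed molecules of the two sides at M06-2X/6-311+G(d,p)//B3LYP-D3(BJ)/def2-SVP in the gas phase that comes to -57.2 kcal/mol. I close this list with a reaction energy in electronic energy between the separate, relaxed molecules of the two sides at ωB97M-V/def2-TZVP//B3LYP-D3(BJ)/def2-SVP in the gas phase that comes to -57.3 kcal/mol.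

Back to the barrier, one shift at a time, in the same order. Going from B3LYP-D3(BJ)/def2-SVP to B3LYP/6-31G(d)//B3LYP-D3(BJ)/def2-SVP, in electronic energy in the gas phase, raises the barrier, counted from the separated molecules, by 8.7 kcal/mol. I take the next one. Going from B3LYP-D3(BJ)/def2-SVP to B3LYP-D3(BJ)/6-31G(d)//B3LYP-D3(BJ)/def2-SVP, in electronic energy in the gas phase, moves the barrier, counted from the separated molecules, by 0.5 kcal/mol, which counts as about the same. Now the other functional on that basis set. Going from B3LYP-D3(BJ)/def2-SVP to M06-2X/6-31G(d)//B3LYP-D3(BJ)/def2-SVP, in electronic energy in the gas phase, moves the barrier, counted from the separated molecules, by 1.0 kcal/mol, which counts as about the same. Then its second basis set. Going from B3LYP-D3(BJ)/def2-SVP to M06-2X/6-311+G(d,p)//B3LYP-D3(BJ)/def2-SVP, in electronic energy in the gas phase, raises the barrier, counted from the separated molecules, by 4.0 kcal/mol. One level remains. Going from B3LYP-D3(BJ)/def2-SVP to ωB97M-V/def2-TZVP//B3LYP-D3(BJ)/def2-SVP, in electronic energy in the gas phase, raises the barrier, counted from the separated molecules, by 6.6 kcal/mol.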